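Bonds to make and break, by atom label, worked out from the drawing: `[N-:8]=[N+:9]=[O:2].C[Si](C)(C)[C:4](C)=[CH2:7]>>C[Si](C)(C)[C@@:4]1(C)[O:2][N:9]=[N:8][CH2:7]1`. The step drawn here, read from left to right, is a 1,3-dipolar cycloaddition of nitrous oxide to an alkene. Two bonds form, O2-C4 and N8-C7. On the left these atoms sit on two separate molecules: O2 and N8 are the two ends of the three-atom chain of nitrous oxide, `[N-:8]=[N+:9]=[O:2]`, and C4 and C7 are the two carbons of the double bond in the alkene `[CH2:7]=[C:4](C)[Si](C)(C)C`. No bond breaks outright, but O2-N9 drops to a single bond and C4-C7 drops to a single bond. The chain is drawn with two double bonds meeting at N9, a formal positive charge on N9 and a formal negative charge on N8. The alkene's C4 bears a methyl group and a trimethylsilyl group, and C7 is its methylene end. The right side is one neutral molecule, `C[C@@:4]1([Si](C)(C)C)[CH2:7][N:8]=[N:9][O:2]1`, a five-membered ring that runs O2, N9, N8, C7, C4 and closes back on O2. Its one double bond lies between N9 and N8. C4 now carries four different substituents and is drawn with one definite configuration. The comparison is of electronic energies in the gas phase; one set of geometries, optimised at B3LYP-D3(BJ)/def2-SVP, serves both levels; a reaction energy is the difference between the separate, relaxed molecules of the two sides. At B3LYP/def2-SVP this step's reaction energy is -3.0 kcal/mol; at B3LYP-D3(BJ)/def2-SVP it is -8.2 kcal/mol; that is a shift of -5.2 kcal/mol. For this class (284 counted steps), the same change of level shifts the reaction energy by -5.0 kcal/mol in the median, by -6.1 kcal/mol to -4.0 kcal/mol in eight of ten; among those counted, this step lies inside that span. With a further step of this class in hand, the class's rule gives that step's reaction energy at B3LYP-D3(BJ)/def2-SVP as the one at B3LYP/def2-SVP less 5.0 kcal/mol; 1.1 kcal/mol is the margin, that span's farthest reach from its median; what the margin covers is the shift's spread among the counted steps, not the error of either level. This step by the rule: -3.0 kcal/mol less 5.0 kcal/mol comes to -8.0 kcal/mol; at B3LYP-D3(BJ)/def2-SVP the calculation gives -8.2 kcal/mol; the difference, 0.2 kcal/mol, is inside the margin; if the 5.0 kcal/mol is left out, the gap comes to 5.2 kcal/mol.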